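How high is the barrier of the step below, and how does that number depend on its starting point, the level of theory and the medium?

The step is `COC(OC)[C:8]1=[CH:2][CH2:1][C:7]1=O>>COC(OC)[C:8]([CH:2]=[CH2:1])=[C:7]=O`. On the left, C7 carries the carbonyl oxygen, C8 bears the dimethoxymethyl group, and C1 is a methylene with C7 and C2 as its ring neighbours. These atoms and C2 make up a four-membered ring, in the order C8, C2, C1, C7. C8 and C2 share the ring double bond. Comparing the two sides, C7-C1 breaks, C2-C1 rises to a double bond, C8-C2 drops to a single bond and C7-C8 rises to a double bond. On the right, C7 carries only C8 and its oxygen.

The step drawn here, read from left to right, is an electrocyclic ring opening of a cyclobutenone to a vinylketene.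

The forecaster reasoned that opening the four-membered ring would release energy. It thought that forming the ketene would pay part of that back, since it judged a ketene less stable than a ring ketone. The forecaster assumed that the dimethoxymethyl group would neither stabilise the ketene much nor change the barrier appreciably. It reasoned that the transition state would already enjoy part of the release and gain some allylic delocalization. The forecaster concluded that the reaction would be mildly uphill, with the release falling short of the cost of the ketene.

Now the height itself. Unless something else is named, an energy here is an electronic energy at ωB97M-V/def2-TZVP on geometries from B3LYP-D3(BJ)/def2-SVP in the gas phase, and a barrier is counted from the reactant at its lowest located minimum. The calculation finds a barrier of 27.8 kcal/mol in electronic energy above the reactant at its lowest located minimum at ωB97M-V/def2-TZVP//B3LYP-D3(BJ)/def2-SVP in the gas phase. The blind forecast of 29.0 kcal/mol for the barrier in electronic energy above the reactant at its lowest located minimum at ωB97M-V/def2-TZVP//B3LYP-D3(BJ)/def2-SVP in the gas phase came out 1.2 kcal/mol too high, which counts as a hit.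

The count may also start somewhere else. Started at the path's own end, it gives a barrier of 27.1 kcal/mol in electronic energy above the minimum at the reactant end of the path at ωB97M-V/def2-TZVP//B3LYP-D3(BJ)/def2-SVP in the gas phase.

The level of theory is the next question. On the geometries optimised at B3LYP-D3(BJ)/def2-SVP, the saddle point's and those of the minima on both sides, the barrier in electronic energy above the reactant at its lowest located minimum in the gas phase comes to 25.3 kcal/mol at B3LYP-D3(BJ)/def2-SVP, 27.2 kcal/mol at M06-2X/6-311+G(d,p), 27.2 kcal/mol at M06-2X/def2-TZVP, 27.9 kcal/mol at PBE0-D3(BJ)/def2-SVP and 27.8 kcal/mol at ωB97M-V/def2-TZVP. With the level of the geometries as the reference, going from B3LYP-D3(BJ)/def2-SVP to M06-2X/6-311+G(d,p)//B3LYP-D3(BJ)/def2-SVP, in electronic energy in the gas phase, raises the barrier, counted from the reactant at its lowest located minimum, by 1.9 kcal/mol. In the same way, going from B3LYP-D3(BJ)/def2-SVP to M06-2X/def2-TZVP//B3LYP-D3(BJ)/def2-SVP, in electronic energy in the gas phase, raises the barrier, counted from the reactant at its lowest located minimum, by 1.9 kcal/mol. The third shift on this list is of the same kind: going from B3LYP-D3(BJ)/def2-SVP to PBE0-D3(BJ)/def2-SVP//B3LYP-D3(BJ)/def2-SVP, in electronic energy in the gas phase, raises the barrier, counted from the reactant at its lowest located minimum, by 2.6 kcal/mol.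

The medium comes after the level. Turning to the continuum models, going from the gas phase to a conductor-like polarizable continuum model of acetonitrile at B3LYP-D3(BJ)/def2-SVP, in electronic energy, moves the barrier, counted from the reactant at its lowest located minimum, by 0.5 kcal/mol, which counts as about the same, and going from the gas phase to the SMD (solvation model based on density) continuum model of acetonitrile at B3LYP-D3(BJ)/def2-SVP, in electronic energy, raises the barrier, counted from the reactant at its lowest located minimum, by 1.3 kcal/mol. For the remaining pair, going from the gas phase to a conductor-like polarizable continuum model of toluene at B3LYP-D3(BJ)/def2-SVP, in electronic energy, moves the barrier, counted from the reactant at its lowest located minimum, by 0.3 kcal/mol, which counts as about the same, and going from the gas phase to the SMD (solvation model based on density) continuum model of toluene at B3LYP-D3(BJ)/def2-SVP, in electronic energy, raises the barrier, counted from the reactant at its lowest located minimum, by 1.2 kcal/mol.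

What remains is where the step leads. The step has a reaction energy in electronic energy between the minima at the two ends of the path at B3LYP-D3(BJ)/def2-SVP in the gas phase that comes to -7.0 kcal/mol. It also has a reaction energy in electronic energy between the minima at the two ends of the path at ωB97M-V/def2-TZVP//B3LYP-D3(BJ)/def2-SVP in the gas phase that comes to -3.9 kcal/mol. It further shows a reaction energy in electronic energy between the separate, relaxed molecules of the two sides at ωB97M-V/def2-TZVP//B3LYP-D3(BJ)/def2-SVP in the gas phase that comes to -3.2 kcal/mol. The blind forecast of 6.0 kcal/mol for the reaction energy in electronic energy between the separate, relaxed molecules of the two sides at ωB97M-V/def2-TZVP//B3LYP-D3(BJ)/def2-SVP in the gas phase came out 9.2 kcal/mol too high.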